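Groups on the reacting atoms, read off `c1c(cc(c(c1OC)OC)OC)C(=O)c1cn(-c2ccc(cc2)F)[cH:4][c:3]1-c1ccsc1.[CH3:7]>>c1cc(ccc1F)N1C=C(C(=O)c2cc(c(OC)c(c2)OC)OC)[C:3]([C@@H:4]1[CH3:7])c1ccsc1`: C4 carries one hydrogen and sits between C3 and the ring nitrogen, which bears the fluorophenyl group. C3 carries a thiophene ring, and its other ring neighbour bears the trimethoxybenzoyl group. C7 is the carbon of the methyl radical. The step is an attack of a small carbon radical at a ring carbon of a five-membered aromatic ring.

Bonds: C4-C7 forms, and nothing breaks. C4-C3 becomes a single bond. In the product C4 bears hydrogen, methyl, the ring nitrogen and C3, and C3 is drawn as the radical centre, with three neighbours. Open questions for later me: how close is C7 to C4 in the transition state? How much of the change in C4-C3 is visible there? How large is the barrier, and where does the step finish?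

The optimised saddle point has C4-C7 measuring 2.23 Å in the transition structure and C4-C3 at 1.40 Å in the transition structure. To compare, the calculation gives C4-C3 measuring 1.37 Å at the reactant end of the path, C4-C3 at 1.51 Å at the path's product end and C4-C7 at 1.53 Å at the end of the path.

Now for the energies: counting starts at the separated molecules, in gas-phase electronic energy. The neural network potential OrbMol v2 gave the energies and structures. The step has a barrier of 5.3 kcal/mol. For the finish, the calculation gives a reaction energy of -27.6 kcal/mol, between the isolated, relaxed molecules of both sides. The barrier rests on a single starting conformer. The potential was trained to match ωB97M-V with def2-TZVPD. The energy of the separated reactants was raised by four tenths of a kcal/mol, a correction fitted to DFT on steps of this kind.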